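`C(CN1CCCCC1)COc1c(cc2c(ncnc2c1)[N:4]1[CH2:6][CH2:1][N:2](C(SCC)=S)[CH2:3][CH2:5]1)OC`

A: This molecule holds a quinazoline, a benzene ring fused to a pyrimidine ring, and a carbon of the pyrimidine part is bonded to N4 of a piperazine ring.

B: The benzene part carries a methoxy group and a propoxy chain that ends on the nitrogen of a piperidine ring, while N2 of the piperazine bears a thiocarbonyl carbon with an ethylthio group.

A: Here it is: `C(CN1CCCCC1)COc1c(cc2c(ncnc2c1)[N:4]1[CH2:6][CH2:1][N:2](C(SCC)=S)[CH2:3][CH2:5]1)OC`

B: The moving part is C1-C6-N4-C5-C3-N2, the whole piperazine ring, with N2 and N4 across from each other.

A: What happens here is a piperazine ring moving out of its chair.

B: The quinazoline and the dithiocarbamate hang from that ring as substituents.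

A: Energies and structures were computed with OrbMol v2 (a neural network potential).

B: A forecaster worked from the drawing alone.

A: The forecaster saw a ring carrying flattened nitrogens, with N2 held almost planar by its dithiocarbamate and N4 somewhat less flat, its lone pair spreading into the electron-poor quinazoline. It reasoned that these ends softened the torsions and made passage through eclipsed arrangements cheaper than in cyclohexane. The route still had to eclipse the C1-C6 and C3-C5 bonds, however, and it took those bridges as the main cost, shading the cyclohexane figure down only a little. It judged that twisting would partly relieve the press of the thiocarbonyl sulfur and ethylthio group on the hydrogens of C1 and C3, and of the peri hydrogen of the quinazoline on those of C5 and C6. That same twisting would cost conjugation at N4, and it let these effects roughly cancel. It treated the distant piperidinylpropoxy and methoxy groups as spectators. It placed the twist-boat a little below the usual cyclohexane value, with the flat nitrogens removing some flagpole and eclipsing penalties.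

B: Where did the ring actually go?

A: The ring starts as a chair and finishes as a twist-boat.

B: How did its shape change along the way?

A: The total of the bond angles around N4 goes from about 345° in the chair to 358° in the transition structure and to about 350° in the twist-boat. The total pucker of the ring is 0.57 Å in the chair, 0.58 Å at the saddle and 0.74 Å in the twist-boat.

B: Values are gas-phase electronic energy, measured from the first minimum, where nothing else is named.

A: The ring makes a climb of 9.2 kcal/mol in electronic energy to the saddle point and faces a free energy barrier of 9.4 kcal/mol at 298 K (low modes after Grimme). A single starting conformer lies behind the barrier.

B: And the forecast of that barrier?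

A: The guess for the barrier in electronic energy, 10.0 kcal/mol, turned out 0.8 kcal/mol too high.

B: Where did the ring finish on the energy scale?

A: The end lies 1.6 kcal/mol above the start in electronic energy. The free energy of the step at 298 K comes to 1.1 kcal/mol.

B: The potential stands in for ωB97M-V in def2-TZVPD.

A: On end minus start in electronic energy the forecaster named 5.0 kcal/mol, which is 3.4 kcal/mol too high.

B: The ledger also holds 7.6 kcal/mol in electronic energy for the reverse step.

A: Other ways out of this chair, and the other chair, were not computed.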